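`COC/[CH:5]=[CH:6]/[C:2](C)(C)[S:7][C:9]#[N:8]`

C2 carries two methyl groups and S7, while C5 carries a methoxymethyl group. Between them stands C6, an alkene carbon with one hydrogen. S7 is joined to C9, and C9 holds N8 by a triple bond. Trust only what is drawn: `COC/[CH:5]=[CH:6]/[C:2](C)(C)[S:7][C:9]#[N:8]>>COC[C@H:5]([CH:6]=[C:2](C)C)[N:8]=[C:9]=[S:7]`. Which bonds must change? Reading across the arrow, N8-C5 forms and S7-C2 breaks. C2-C6 rises to a double bond, C6-C5 drops to a single bond, C9-N8 drops to a double bond, and C9-S7 rises to a double bond. The step drawn here, read from left to right, is a [3,3]-sigmatropic rearrangement of an allylic cyanate or thiocyanate to an isocyanate or isothiocyanate. At the transition state the reacting atoms form a ring of six atoms.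

The forecaster reasoned that the shift would exchange nothing with its surroundings. One cyclic transition state should then carry it in one stage. The bond to the tertiary carbon C2 should be cheap to stretch. The forecaster judged N8 a weak nucleophile toward C5. The forecaster concluded that S7-C2 would change before N8-C5. The forecaster expected the product side to lie lower in energy. That should place the transition state ahead of the midpoint for the forming bond. The extended S7-C2 should bring the geometry back toward the middle. The forecaster concluded that the transition state would be central. The forecaster thought the tertiary centre would lower the cost of the shift.

Now the path itself, with nothing taken on trust. Unless something else is named, an energy here is an electronic energy at B3LYP-D3(BJ)/def2-SVP in the gas phase and a barrier is counted from the minimum at the reactant end of the path. The bond orders are of Wiberg's kind, in the IAO basis. Take S7 and N8: how far does each stand from its partner on the climb? The point at 24% of the stretch of the path in which the bonds change has an electronic energy at B3LYP-D3(BJ)/def2-SVP in the gas phase of 8.3 kcal/mol above the minimum at the reactant end of the path, with 2.70 Å for N8-C5 (bond order 0.05), 2.37 Å for S7-C2 (0.53).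

Do S7-C2 and N8-C5 change together, or one after the other? The blind forecast that S7-C2 would change before N8-C5 along the path holds: along the path N8-C5 lags behind S7-C2. S7-C2 reaches half of its change at 33% of the stretch of the path in which the bonds change, and N8-C5 reaches half of its change at 74% of that stretch. Does that sequence split the path in two? The blind forecast that the path would run in one stage holds: the path runs in one stage.

Where does the transition state lie? 59% of the stretch of the path in which the bonds change lies before the transition state. The blind forecast that the transition state would be central holds: at the transition state the two forming and breaking bonds stand, on average, at 52% of their change in bond order; under 40% counts as early and over 60% as late, so it is central; the per cent of the stretch measures something else, the place on the way.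

What does the passage through that ring cost? One figure from the calculation is a 21.8 kcal/mol barrier in electronic energy above the minimum at the reactant end of the path at ωB97M-V/def2-TZVP//B3LYP-D3(BJ)/def2-SVP in the gas phase. Beside it stands a 12.6 kcal/mol barrier in electronic energy above the minimum at the reactant end of the path at B3LYP-D3(BJ)/def2-SVP in the gas phase. The blind forecast of 26.0 kcal/mol for the barrier in electronic energy above the minimum at the reactant end of the path at B3LYP-D3(BJ)/def2-SVP in the gas phase turned out 13.4 kcal/mol too high.

How long are N8-C5 and S7-C2 beyond the transition state, and is S7 really gone from C2? The point at 97% of the stretch of the path in which the bonds change has an electronic energy at B3LYP-D3(BJ)/def2-SVP in the gas phase of 0.6 kcal/mol below the minimum at the reactant end of the path, with 1.53 Å for N8-C5 (bond order 0.86), 3.12 Å for S7-C2 (0.02). The point at 97% of that stretch is not the path's end: its energy stands 10.6 kcal/mol above the minimum at the product end of the path. The step shows a -11.2 kcal/mol reaction energy in electronic energy between the minima at the two ends of the path at B3LYP-D3(BJ)/def2-SVP in the gas phase. With the geometries unchanged, a better level, ωB97M-V/def2-TZVP, gives this step a reaction energy of -3.3 kcal/mol.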